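Start with what you can read at the reacting atoms of `C[C:1](O)=[O:9].N[N:3]=[C:4]=O>>C[C:1]1(O)[O:9][C:4](=O)[N:3]1N`: C1 bears a methyl group and a hydroxyl group, N3 bears an amino group, and C4 bears a doubly bonded oxygen. The bonds that change in this step: a carbon-nitrogen bond forms, a carbon-oxygen bond forms, a carbon-nitrogen double bond becomes a single bond and a carbon-oxygen double bond becomes a single bond; the members of its class, steps that start from two molecules, drawn from a public data set and recomputed here, share this pattern. Membership goes by the changing bonds and by which of them share an atom, not by what else the molecules bear; the largest member has 9 non-hydrogen atoms. What are the two molecules you have here? One is acetic acid, with C1 as its carboxyl carbon and O9 as the oxygen double-bonded to it. The other is an isocyanate, with N3 double-bonded to C4 along its chain. Which atoms meet? C1-N3 forms, and this new bond joins the acid carbon to the isocyanate nitrogen. O9-C4 forms, and this new bond joins the acid's carbonyl oxygen to the isocyanate carbon. C1-O9 drops to a single bond. N3-C4 drops to a single bond. What does the product have that neither molecule had? A ring of four atoms, drawn as C1, O9, C4 and N3 in that order. C1 now carries four single bonds: to its methyl group, its hydroxyl group, O9 and N3. N3 carries its amino group and single bonds to C1 and C4. O9 is now a ring oxygen between C1 and C4, and C4 stands as a ring carbonyl carbon between O9 and N3. In this class two molecules meet at the saddle point; its barriers here are measured from the separated molecules, at B3LYP-D3(BJ)/def2-SVP, gas phase, on that level's own geometries and harmonic frequencies. The zero-point energy is the vibrational energy left at absolute zero; the saddle point's share less the starting point's is added to the electronic barrier. +1.2 kcal/mol: that is the correction of this step, whose barrier is 21.9 kcal/mol in electronic energy and 23.1 kcal/mol with zero-point energy. +1.6 kcal/mol is the median correction over 46 of the class's steps, and +0.9 kcal/mol to +2.3 kcal/mol holds four in five of them; the step told here lies inside that range. For a further step of the class: its electronic barrier plus 1.6 kcal/mol, margin 0.7 kcal/mol: enough in at least four of five counted steps. The rule's answer for this step is 23.5 kcal/mol, the calculated barrier 23.1 kcal/mol; they part by 0.4 kcal/mol: inside the margin.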